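`O=c1o[cH:6][cH:7][cH:4][cH:2]1.C[C:8](c1ccc(F)cc1)=[CH2:1]>>C[C@@:8]1(c2ccc(F)cc2)[C@H:6]2OC(=O)[C@H:2]([CH:4]=[CH:7]2)[CH2:1]1`

`O=c1o[cH:6][cH:7][cH:4][cH:2]1.C[C:8](C)=[CH2:1]>>C[C:8]1(C)[C@H:6]2OC(=O)[C@H:2]([CH:4]=[CH:7]2)[CH2:1]1`

As drawn, from left to right, either reaction is a Diels-Alder reaction of a 2-pyrone with an alkene.

The 4-fluorophenyl member and the methyl member share the same pyrone, a six-membered ring of five carbons and one oxygen. In this ring the carbonyl carbon stands between the ring oxygen and C2, and the chain C2, C4, C7, C6 leads round to that oxygen. Drawn with localised double bonds, the ring has them at C2-C4 and C7-C6. Each member's alkene has a methylene carbon, C1, doubly bonded to C8, and C8 carries one methyl group in both. Two bonds form in each reaction: C2-C1 and C6-C8. C1-C8, C2-C4 and C7-C6 each drop to a single bond, and C4-C7 rises to a double bond. No bond breaks. The one changed group stands on C8, an atom that gains a bond. The 4-fluorophenyl member has a 4-fluorophenyl group there, and the methyl member has a second methyl group. In the 4-fluorophenyl group, the fluorine sits on the ring carbon opposite the one bonded to C8. Each product is a bicyclic lactone with C2 and C6 as bridgeheads. Three bridges of two atoms join them: the carbonyl carbon with the ring oxygen, C4 with C7, and C1 with C8. In each product C8 is a quaternary carbon, bonded to C1, C6 and its two groups.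

The two barriers have one kind of zero: the separated molecules; all barriers here are electronic energies from one level, B3LYP-D3(BJ)/def2-SVP; no lower barrier is named where the two lie within 1.0 kcal/mol; the geometries come from the gas phase for both media. For the 4-fluorophenyl member the barrier in the gas phase is 16.4 kcal/mol, for the methyl member it is 18.5 kcal/mol; between the two lies a gap of 2.1 kcal/mol, the 4-fluorophenyl member being the lower. The 4-fluorophenyl member's barrier stands at 17.2 kcal/mol and the methyl member's at 19.0 kcal/mol in a conductor-like polarizable continuum model of acetonitrile; the 4-fluorophenyl member's is the lower by 1.8 kcal/mol. The change from the gas phase to the conductor-like model of acetonitrile moves the 4-fluorophenyl member's barrier by +0.8 kcal/mol and the methyl member's by +0.5 kcal/mol; the gap between the two, counted as the methyl member's barrier less the 4-fluorophenyl member's, changes from +2.1 kcal/mol to +1.8 kcal/mol, by 0.3 kcal/mol. Across 178 counted pairs of 125 reactions in this class, a barrier's move has a median size of 0.6 kcal/mol, a gap's move one of 0.7 kcal/mol, and eight of ten gaps move by no more than 1.2 kcal/mol; where the gap is called in the gas phase, in 128 pairs, the order holds in the conductor-like model of acetonitrile in 111, turns in none and is too close to call in 17; this pair is one of those counted. Where a further pair of the class comes in, what the gap is in the gas phase serves as the estimate in the conductor-like model of acetonitrile, and 1.2 kcal/mol is what eight of ten keep within; a barrier by itself moves by 0.6 kcal/mol in the median, no further than a gap (0.7 kcal/mol); these numbers are on the change of medium alone, not on how true the continuum model is. Here the gap moves by 0.3 kcal/mol and so lies within the 1.2 kcal/mol that eight of ten keep; the 4-fluorophenyl member has the lower barrier in the gas phase and in the conductor-like model of acetonitrile alike: the order holds.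

How often such an estimate holds was counted on some computed cases of the class; for further cases it may hold less often.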